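What happens in this step, `C/[N+:9]([CH2-:6])=[CH:5]\[C:2](C)=O.FC(F)(F)OC[C:4]#[CH:8]>>C[N:9]1[CH2:6][CH:8]=[C:4](COC(F)(F)F)[C@@H:5]1[C:2](C)=O`, how high is its barrier, and what does its transition state look like?

Looking only at the structures, the forecaster thought that the two ends of each molecule would behave differently. Let us see what that idea rests on, and start with the names. As drawn, from left to right, this step is a 1,3-dipolar cycloaddition of an azomethine ylide to an alkyne. Partner A is `[CH2-:6]/[N+:9](C)=[CH:5]/[C:2](C)=O`, which bears C2, C5, C6 and N9, and partner B is `[CH:8]#[C:4]COC(F)(F)F`, which bears C4 and C8.

Now read the drawing with me. In partner A, C5 carries the acetyl group through C2, and C6 is a bare methylene end, with N9 between them. In partner B, C4 carries the trifluoromethoxymethyl arm, and C8 is the terminal carbon of the triple bond. Two bonds form, C5-C4 and C6-C8. The product as drawn holds a five-membered ring.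

Take the bond between the two plain ends to begin with. The forecaster reasoned that C6 should be the most nucleophilic and most accessible carbon of partner A. It expected C8 to be the most accessible end of partner B. The forecaster concluded that C6-C8 should be the shorter of the two forming bonds at the transition state.

Now the bond between the two substituted carbons. The forecaster expected repulsion between the acetyl group and the ether arm across C5-C4. It reasoned that the acetyl group would also make C5 a poorer nucleophile, and it expected C5-C4 to stay noticeably longer. The forecaster reasoned that bonds forming to a linear triple bond should be somewhat long in any case.

What about the height of the pass? The forecaster thought that the acetyl group would stabilize the ylide and raise the barrier. It expected partner B to lack strong activation, and it judged that the step should remain moderately easy. The forecaster judged that turning two pi bonds into two sigma bonds would make the step strongly exothermic. It concluded that the transition state should be early.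

Now let us turn to the calculation and take one item at a time. Here the level is ωB97X-D/def2-TZVP//B3LYP-D3(BJ)/def2-SVP in the gas phase, energies are told in electronic energy and a barrier is measured from the separated molecules, save where something else is named. The step as a whole carries a reaction energy of -78.1 kcal/mol at ωB97X-D/def2-TZVP//B3LYP-D3(BJ)/def2-SVP in the gas phase, in electronic energy, between the separate, relaxed molecules of the two sides. The climb to the saddle point comes out as a 2.8 kcal/mol barrier at ωB97X-D/def2-TZVP//B3LYP-D3(BJ)/def2-SVP in the gas phase, in electronic energy, above the separated molecules. The blind forecast of 14.0 kcal/mol for the barrier in electronic energy above the separated molecules at ωB97X-D/def2-TZVP//B3LYP-D3(BJ)/def2-SVP in the gas phase lies 11.2 kcal/mol over the calculated value.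

Next, look at the geometry of that saddle point, beginning with the bond between the plain ends. The optimised structure has C6-C8 at 2.28 Å at the transition state. The forecast of 2.20 Å for C6-C8 is 0.08 Å shorter than the calculated value and counts as a hit. The bond between the substituted carbons appears in the calculation as C5-C4 at 2.58 Å. The forecast of 2.40 Å for C5-C4 is 0.18 Å shorter than the calculated value. For scale, the product end of the path has C5-C4 at 1.52 Å at the product end of the path and C6-C8 at 1.50 Å.

What does it cost each molecule to take on that shape? The calculation charges 6.5 kcal/mol of electronic energy to distort partner A into its transition-state shape at B3LYP-D3(BJ)/def2-SVP in the gas phase. Partner B needs 7.5 kcal/mol of electronic energy to distort partner B into its transition-state shape at B3LYP-D3(BJ)/def2-SVP in the gas phase. Opposite these stands an electronic interaction energy of -15.7 kcal/mol between the two distorted partners at the transition state at B3LYP-D3(BJ)/def2-SVP in the gas phase.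

For the remaining questions you need one more convention: the charges are IAO charges and the bond orders are of Wiberg's kind, in the IAO basis, at B3LYP-D3(BJ)/def2-SVP. On the flow of electrons, partner A has given up 0.12 e of charge at the transition state, and partner B has taken up 0.12 e of charge at the transition state. The forming bonds at the saddle point show a bond order of 0.17 for C5-C4 at the transition state and a bond order of 0.28 for C6-C8. Within the old framework there stand a bond order of 2.59 for C4-C8, a bond order of 1.17 for C5-C2 and a bond order of 1.40 for C6-N9.

Finally, you asked what the transition state looks like. Along the path the bonds change in one stage. C5-C4 has made 18% of its change in bond order at the transition state, and C6-C8 has made 27% of its change in bond order. On average the two forming bonds stand at 22% of their change in bond order. The blind forecast that the transition state would be early holds: this is an early transition state.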